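`C[C:1](=[O:5])[N:8](C(F)F)[Si:4](C)(C)C>>C/[C:1]([O:5][Si:4](C)(C)C)=[N:8]\C(F)F`

`C[C:1](=[O:5])[N:8](C(F)(F)F)[Si:4](C)(C)C>>C/[C:1]([O:5][Si:4](C)(C)C)=[N:8]\C(F)(F)F`

The two reactions drawn here belong to one class: read from left to right, each is a 1,3-shift of a silyl group from nitrogen to oxygen.

The difluoromethyl member and the trifluoromethyl member share their reacting core: an acetyl group, whose carbon C1 carries a methyl group and a double bond to O5, is joined through C1 to the nitrogen N8, and N8 also holds a trimethylsilyl group through Si4. Each reactant is an amide with no hydrogen on nitrogen. In both reactions Si4-O5 forms and Si4-N8 breaks, while the three methyl groups on silicon stay in place. C1-O5 drops to a single bond and N8-C1 rises to a double bond. The one group that is changed is the remaining substituent on N8: in the difluoromethyl member it is a difluoromethyl group, with two fluorines and one hydrogen on its carbon, and in the trifluoromethyl member it is a trifluoromethyl group, with three fluorines there. This group sits directly on a reacting atom, N8, the atom that loses its bond to silicon, and none of the group's own bonds is drawn as changing. Each product is a silyl imidate, in which C1 bears the methyl group and O5 bears the trimethylsilyl group, and N8 keeps the fluorinated group.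

A barrier means, for both members, the height above the reactant at its lowest located minimum; each structure is the one optimised in the gas phase, with the solvent model added by a single-point calculation; the barriers are given in electronic energy, all of them at B3LYP-D3(BJ)/def2-SVP; which barrier is the lower is said only for gaps over 1.0 kcal/mol.

In the gas phase the barrier is 18.3 kcal/mol for the difluoromethyl member and 15.3 kcal/mol for the trifluoromethyl member: the two lie 3.0 kcal/mol apart, and the trifluoromethyl member has the lower barrier.

The barriers in a conductor-like polarizable continuum model of acetonitrile are 19.2 kcal/mol for the difluoromethyl member and 15.6 kcal/mol for the trifluoromethyl member: the two lie 3.6 kcal/mol apart, and the trifluoromethyl member has the lower barrier.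

Going from the gas phase to the conductor-like model of acetonitrile, the barrier of the difluoromethyl member moves by +0.9 kcal/mol, that of the trifluoromethyl member by +0.3 kcal/mol; with its sign, as the trifluoromethyl member's barrier less the difluoromethyl member's, the gap reads -3.0 kcal/mol and then -3.6 kcal/mol: a move of 0.6 kcal/mol.

Across 244 counted pairs of 171 reactions in this class, the sizes of the moves have these medians: 0.8 kcal/mol for a barrier, 0.2 kcal/mol for a gap; for eight of ten gaps the move is 0.5 kcal/mol or less; counted over the 162 pairs whose gap is called in the gas phase: the same order in the conductor-like model of acetonitrile in 152, the other order in none, too close to call in 10; the count takes in this pair too.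

If a further pair of this class is in question, the gap in the gas phase stands for the gap in the conductor-like model of acetonitrile, give or take 0.5 kcal/mol in eight cases of ten; a single barrier is another matter: its median move, 0.8 kcal/mol, is at least twice the gap's, 0.2 kcal/mol; these numbers leave aside how near the continuum model comes to the truth.

Here the gap moves by 0.6 kcal/mol, which is beyond the allowance of 0.5 kcal/mol; the trifluoromethyl member has the lower barrier in the gas phase and in the conductor-like model of acetonitrile alike: the order holds.

How often such an estimate holds was counted on some computed cases of the class; for further cases it may hold less often.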